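Notes to self: one saddle point, several numbers called "the barrier". The step as drawn: `Clc1cc[n:8]cc1.CC(=O)[CH2:9][Br:3]>>CC(=O)[CH2:9][n+:8]1ccc(Cl)cc1.[Br-:3]`. One species is a ring of six atoms, five carbons and a nitrogen, with a chlorine on the carbon straight across from that nitrogen. N8 is that ring nitrogen; it carries no substituent, and both of its neighbours are ring carbons bearing hydrogen. C9 is a methylene carbon with Br3 on one side and a carbonyl carbon on the other, and that carbonyl carbon also bears a methyl group. N8-C9 forms and C9-Br3 breaks. The neutral pair on the left becomes a ring cation with a formal positive charge on N8, plus bromide. As drawn, from left to right, this step is a Menshutkin-type alkylation of an azine or azole at nitrogen by an alkyl halide.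

Open questions for later me. How high is the climb from the complex of the two partners to the saddle point? What happens to that number as the kind of energy changes? What happens when the level changes on the same geometries? What reaction energy closes the step?

The convention comes before any number: unless something else is named, an energy here is an electronic energy at ωB97M-V/def2-TZVP on geometries from B3LYP-D3(BJ)/ma-def2-SVP (with p functions on hydrogen) in a conductor-like polarizable continuum model of acetonitrile and a barrier is counted from the complex of the two partners; the geometries were optimised in that medium too. The calculation gives this step a 16.3 kcal/mol barrier in electronic energy above the complex of the two partners at ωB97M-V/def2-TZVP//B3LYP-D3(BJ)/ma-def2-SVP (with p functions on hydrogen) in a conductor-like polarizable continuum model of acetonitrile.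

Now the kinds of energy, one at a time, on that same saddle point. Zero-point energy goes in next, and the step has a 16.3 kcal/mol barrier in electronic energy with zero-point energy above the complex of the two partners at ωB97M-V/def2-TZVP//B3LYP-D3(BJ)/ma-def2-SVP (with p functions on hydrogen) in a conductor-like polarizable continuum model of acetonitrile. Next up is enthalpy, with a 15.8 kcal/mol barrier in enthalpy above the complex of the two partners at ωB97M-V/def2-TZVP//B3LYP-D3(BJ)/ma-def2-SVP (with p functions on hydrogen) in a conductor-like polarizable continuum model of acetonitrile. Then free energy, with every mode harmonic: the computed value is an 18.5 kcal/mol barrier in free energy (harmonic, 1 atm) above the complex of the two partners at ωB97M-V/def2-TZVP//B3LYP-D3(BJ)/ma-def2-SVP (with p functions on hydrogen) in a conductor-like polarizable continuum model of acetonitrile. The barrier, counted from the complex of the two partners, rises by 2.2 kcal/mol when free energy (harmonic, 1 atm) takes the place of electronic energy at B3LYP-D3(BJ)/ma-def2-SVP (with p functions on hydrogen) in a conductor-like polarizable continuum model of acetonitrile. Handling the low modes after Grimme leaves a 17.3 kcal/mol barrier in free energy (low modes after Grimme, 1 atm) above the complex of the two partners at ωB97M-V/def2-TZVP//B3LYP-D3(BJ)/ma-def2-SVP (with p functions on hydrogen) in a conductor-like polarizable continuum model of acetonitrile.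

One thing left to vary here is the standard state. The standard state of a free energy for a dissolved species is the reference concentration or pressure at which each species is counted. With the reference on concentration, the harmonic treatment comes to an 18.5 kcal/mol barrier in free energy (harmonic, 1 M) above the complex of the two partners at ωB97M-V/def2-TZVP//B3LYP-D3(BJ)/ma-def2-SVP (with p functions on hydrogen) in a conductor-like polarizable continuum model of acetonitrile. The Grimme treatment on that reference comes to a 17.3 kcal/mol barrier in free energy (low modes after Grimme, 1 M) above the complex of the two partners at ωB97M-V/def2-TZVP//B3LYP-D3(BJ)/ma-def2-SVP (with p functions on hydrogen) in a conductor-like polarizable continuum model of acetonitrile.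

Last variable: the method, with the geometries held. Level after level on the same structures (the saddle point and the minima on both sides, from B3LYP-D3(BJ)/ma-def2-SVP (with p functions on hydrogen)), the barrier in electronic energy above the complex of the two partners in a conductor-like polarizable continuum model of acetonitrile reads 10.7 kcal/mol at B3LYP-D3(BJ)/ma-def2-SVP (with p functions on hydrogen), 11.2 kcal/mol at B3LYP-D3(BJ)/def2-TZVP, 16.2 kcal/mol at M06-2X/def2-TZVP, 13.4 kcal/mol at PBE0-D3(BJ)/def2-TZVP and 16.3 kcal/mol at ωB97M-V/def2-TZVP.

Where does the step lead, once the cation and bromide have formed? The path shows a reaction energy that comes to -23.4 kcal/mol in electronic energy between the minima at the two ends of the path at B3LYP-D3(BJ)/ma-def2-SVP (with p functions on hydrogen) in a conductor-like polarizable continuum model of acetonitrile. The step ends with a reaction energy that comes to -20.3 kcal/mol in electronic energy between the minima at the two ends of the path at ωB97M-V/def2-TZVP//B3LYP-D3(BJ)/ma-def2-SVP (with p functions on hydrogen) in a conductor-like polarizable continuum model of acetonitrile.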